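`CC(=O)[N-:3][N+:2](C)=[CH2:4].O=C[CH:6]=[CH2:1]`

One place changes in this series: the group on C6 of the alkene partner, and four groups are tried there, formyl, methyl, cyano and nitro. The other partner is common to all four members, `CC(=O)[N-:3][N+:2](C)=[CH2:4]`, a chain of three reacting atoms. N3 bears the formal negative charge, N2 bears the formal positive charge, and C4 is a methylene end joined to N2 by a double bond.

The formyl member can stand for the whole reaction: `CC(=O)[N-:3][N+:2](C)=[CH2:4].O=C[CH:6]=[CH2:1]>>CC(=O)[N:3]1[N:2](C)[CH2:4][CH2:1][C@H:6]1C=O`. Two bonds form in every member, C4-C1 and N3-C6. C4-N2 drops to a single bond, and C1-C6 drops to a single bond as well. The two ends of the chain each find one end of the alkene: the carbon end meets C1, the bare methylene, and the nitrogen end meets C6, the carbon that carries the group. One new bond joins carbon to carbon, and the other joins nitrogen to carbon.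

The product, `CC(=O)[N:3]1[C@H:6](C=O)[CH2:1][CH2:4][N:2]1C` in the formyl case, holds a five-membered ring of three carbons and two neighbouring nitrogens. In every product the group stays on C6, which now stands in the ring between N3 and C1. The group therefore sits directly on a reacting atom, and its own bonds are drawn alike on both sides of the arrow.

What, then, differs from member to member? Three of the four attach their group to C6 through a carbon. In the formyl partner `[CH2:1]=[CH:6]C=O` and the cyano partner `[CH2:1]=[CH:6]C#N`, that carbon carries a multiple bond, to oxygen in one and to nitrogen in the other. In the methyl partner `[CH2:1]=[CH:6]C`, it carries three hydrogens and nothing else. The nitro partner `[CH2:1]=[CH:6][N+](=O)[O-]` stands apart as drawn: the atom on C6 is a formally positive nitrogen with two oxygens on it.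

How high is the climb to the transition state for each group? And what else changes from member to member along with it: the energy of the finished reaction, the charge on C6, the progress of the two new bonds?

Energies come first, and barriers are counted from the separated molecules; unless something else is named they are given in electronic energy, in the gas phase, at ωB97M-V/def2-TZVP//B3LYP-D3(BJ)/def2-SVP. The members are compared by their exo transition states, and the endo ones are left out. The calculation ranks the four groups in rising order of the barrier in electronic energy above the separated molecules at ωB97M-V/def2-TZVP//B3LYP-D3(BJ)/def2-SVP in the gas phase: the nitro member, 6.2 kcal/mol; the formyl member, 8.9 kcal/mol, and the cyano member, 9.3 kcal/mol, about the same; the methyl member, 11.2 kcal/mol. Those four values span a range of 5.0 kcal/mol between the lowest and the highest value of the barrier in electronic energy above the separated molecules at ωB97M-V/def2-TZVP//B3LYP-D3(BJ)/def2-SVP in the gas phase in the series.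

Now the far side of the reaction. Where does each member end up once the ring is closed? Going from the separate molecules to the ring, the calculation has in rising order of the reaction energy in electronic energy between the separate, relaxed molecules of the two sides at ωB97M-V/def2-TZVP//B3LYP-D3(BJ)/def2-SVP in the gas phase: the nitro member, -52.5 kcal/mol; the methyl member, -50.9 kcal/mol; the formyl member, -48.7 kcal/mol; the cyano member, -45.0 kcal/mol. Does the reaction energy go along with the barrier here?

Among the four members, in three of the five pairs that differ in both, the lower barrier in electronic energy above the separated molecules at ωB97M-V/def2-TZVP//B3LYP-D3(BJ)/def2-SVP in the gas phase goes with the lower reaction energy between the separate, relaxed molecules of the two sides, in the other two with the higher: the two do not go one way together.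

Now to the transition state itself, and to the atom that carries the group. For what comes next, bond orders are Wiberg bond orders in the IAO basis and charges are IAO charges, at B3LYP-D3(BJ)/def2-SVP. At C6, the computed structures stand in rising order of the charge on C6 at the transition state: the formyl member, -0.17 e, and the cyano member, -0.16 e, about the same; the nitro member, -0.09 e; the methyl member, -0.06 e. Does the charge on C6 go along with the barrier here?

Among the four members, in three of the five pairs that differ in both, the lower barrier in electronic energy above the separated molecules at ωB97M-V/def2-TZVP//B3LYP-D3(BJ)/def2-SVP in the gas phase goes with the more negative charge on C6 at the transition state, in the other two with the less negative: the two do not go one way together.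

The nitrogen that meets C6 is the next atom to look at. The atom N3 comes out in rising order of the charge on N3 at the transition state: the methyl member, -0.34 e; the cyano member, -0.31 e, and the formyl member, -0.31 e, and the nitro member, -0.31 e, about the same. On the alkene, the bare methylene end comes out in rising order of the charge on C1 at the transition state: the methyl member, -0.33 e; the nitro member, -0.29 e, and the cyano member, -0.28 e, and the formyl member, -0.28 e, about the same.

One question remains, on the two new bonds. They are bonds of different kinds, so do they come along at the same pace, and how far has each come at the top of the climb? Over the series, the transition state is early in all four members. Take the formyl member: C4-C1 stands at 37% of its change in bond order at the transition state of the formyl member, and N3-C6 stands at 19% of its change in bond order. Put as a plain statement, at the transition state of the formyl member, N3-C6 is less advanced than C4-C1. The group with nitrogen on C6 comes next: C4-C1 stands at 36% of its change in bond order at the transition state of the nitro member, and N3-C6 stands at 17% of its change in bond order. For that partner, C4-C1 is further along than N3-C6 at the transition state of the nitro member. Turning to the methyl partner, C4-C1 stands at 36% of its change in bond order at the transition state of the methyl member, and N3-C6 stands at 25% of its change in bond order. The cyano partner has its own pair of values: C4-C1 stands at 35% of its change in bond order at the transition state of the cyano member, and N3-C6 stands at 20% of its change in bond order.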